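The forecaster could see the structures, the bonds that change, the level and the medium, and it could see no number of the calculation. Start where it started, with the step as drawn: `C[C:7]1=[C:4](C(F)(F)F)[C@H:3]2CC[C@@H:8]1[C:9]2=[O:1]>>C[C:7]1=[CH:8]CC[CH:3]=[C:4]1C(F)(F)F.[C-:9]#[O+:1]`. As drawn, from left to right, this step is a cheletropic loss of carbon monoxide from a cyclic ketone to a diene.

Now read the drawing with me. C9 carries O1 as a carbonyl group and bridges C3 and C8. C4 bears the trifluoromethyl group and is bonded to C3. C7 bears the methyl group and is bonded to C8. C4 and C7 share the double bond. Which bonds must change? C3-C9 and C8-C9 break, and C9 leaves with O1 as carbon monoxide, `[C-]#[O+]`. C3-C4 and C7-C8 each rise to a double bond, C9-O1 rises to a triple bond, C4-C7 drops to a single bond, and the ring that stays is the diene `CC1=CCCC=C1C(F)(F)F`.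

What would you predict from that alone? The forecaster reasoned that a conjugated diene would be gained and a very stable small molecule expelled. It expected a clearly downhill step. It also reasoned that the absence of any high-energy diradical should keep the barrier down. A step running so strongly downhill was expected to have an early transition state, with both breaking bonds stretched only moderately. The forecaster argued that the trifluoromethyl group would make delocalization toward the emerging C3-C4 double bond less favorable. The methyl group was thought to donate into the developing C7-C8 bond. The forecaster concluded that C3-C9 would be the longer of the two breaking bonds.

So how high is the climb? Energies are given in enthalpy at B3LYP-D3(BJ)/def2-TZVP//B3LYP-D3(BJ)/def2-SVP in the gas phase, unless something else is named, and a barrier is counted from the reactant at its lowest located minimum. The calculation gives a barrier in enthalpy above the reactant at its lowest located minimum at B3LYP-D3(BJ)/def2-TZVP//B3LYP-D3(BJ)/def2-SVP in the gas phase that comes to 30.5 kcal/mol. The blind forecast of 22.0 kcal/mol for the barrier in enthalpy above the reactant at its lowest located minimum at B3LYP-D3(BJ)/def2-TZVP//B3LYP-D3(BJ)/def2-SVP in the gas phase was 8.5 kcal/mol too low. For the step as a whole, you have a reaction energy of 3.0 kcal/mol in enthalpy between the separate, relaxed molecules of the two sides at B3LYP-D3(BJ)/def2-TZVP//B3LYP-D3(BJ)/def2-SVP in the gas phase. In enthalpy at this level, the forecast of a clearly downhill step does not hold.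

Now look at the saddle point itself, which has a single imaginary frequency of 482i cm-1. Take the first breaking bond: the computed path has C3-C9 at 1.54 Å at the reactant end of the path and C3-C9 at 2.06 Å at the transition state. The forecast of 2.15 Å for C3-C9 was 0.09 Å too long, which counts as a hit. What about the second? Here the path has C8-C9 at 1.55 Å at the reactant end of the path and C8-C9 at 2.13 Å at the transition state. The forecast of 2.05 Å for C8-C9 was 0.08 Å too short, which counts as a hit. C3-C9 at the transition state, 2.06 Å, is shorter than C8-C9, 2.13 Å, and of the stretching of the two breaking bonds in the imaginary mode, C3-C9 makes up 58%. The forecast that C3-C9 would be the longer of the two does not hold.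

How far have the bonds come at that point? Charges are IAO charges and bond orders are Wiberg bond orders in the IAO basis, at B3LYP-D3(BJ)/def2-SVP. The bond order of C3-C9 at the transition state, 0.42, and that of C8-C9, 0.38, are about the same. C3-C9 has covered 54% of the way to its product bond order at the transition state, and C8-C9 has covered 59% of the way to its product bond order. Inside the ring, the optimised structure has a C3-C4 bond order of 1.35, a C7-C8 bond order of 1.39 and a C4-C7 bond order of 1.34. The departing carbonyl shows a C9-O1 bond order of 2.24. Its carbon carries a charge of 0.40 e on C9 at the reactant end of the path and a charge of 0.20 e on C9 at the transition state. Along the path the bonds change in one stage. The two breaking bonds have made 57% of their change in bond order on average at the transition state. The blind forecast that the transition state would be early does not hold: the transition state is central.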